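How high is the barrier for the motion you are about to follow? Turn to the drawing before you look for any energy. Here is `c1cccc2c([O:3][C@@H:8](C)[C:6](=[O:5])[NH:4][c:1]3c(F)cc(c[cH:7]3)F)cc(oc12)=O`, which we call case A, and here is `C1CCCc2c1s[c:12](c2C(NCCOC)=O)[NH:11][C:13]([C@@H:10]1CCCN1C(=O)C1CC1)=[O:9]`, which we call case B.

In each the step is a rotation around the carbon-nitrogen bond in an N-aryl amide. Look at what the two moving parts share: C6 and C13 each carry a carbonyl oxygen, O5 and O9, and a carbon bearing one hydrogen, C8 and C10, while N4 and N11 each carry a hydrogen, H4 and H11, and an aromatic ring. The neural network potential OrbMol v2 gave energies and geometries. Now look at what differs there. On N4 you find a phenyl ring with one fluorine at an ortho position and another at the para position; on N11 you find a thiophene ring, attached at C12, the carbon beside its sulfur. C8 carries a methyl group and the ether oxygen O3, which leads on to a coumarin, whereas C10 belongs to a pyrrolidine ring whose nitrogen bears a cyclopropanecarbonyl group. Farther out, the thiophene of case B is fused to a cyclohexene ring and carries an amide with a methoxyethyl chain. These molecules differ in more than the groups next to the axis. Now for the climb.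

Barriers start from the starting minimum, as gas-phase electronic energy. The calculation yields a barrier of 16.1 kcal/mol for case A, and beside it stands a 21.1 kcal/mol barrier for case B. A single starting conformer stands behind each barrier. Take case A in turn. The end of case A lies 2.2 kcal/mol above the start. That leaves 13.9 kcal/mol for the reverse step of case A. Where do the groups on the nitrogen go? In the starting form C1 of case A stands on the side of O5, and in the final form H4 does. In the starting form the torsion O5-C6-N4-H4 of case A is about 180°, at the top of the barrier 100°, in the final form about -5°. What happens to the bond itself? C6-N4 of case A reads 1.44 Å at the top of the barrier, against 1.36 Å in the starting form and 1.37 Å in the final form. And the nitrogen? The total of the bond angles around N4 of case A moves from 360° through about 345° at the top of the barrier to 360°. At the top of the barrier both groups on N4 of case A lean away from O5, one on each face of the carbonyl plane. Follow the amide hydrogen next. At the top of the barrier H4···O3 of case A comes to 3.3 Å; it is 2.2 Å in the starting form and 3.9 Å in the final form. A turn about N4-C1 of case A comes with the motion. The twist about N4-C1 (zero when flat) of case A is about 5° in the starting form, about 60° at the top of the barrier and about 70° in the final form. OrbMol v2 imitates ωB97M-V in def2-TZVPD.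

Put the same questions to case B. The end of case B lies 13.7 kcal/mol above the start. Here the calculation finds a barrier of 7.4 kcal/mol for the way back of case B. In the starting form C12 of case B stands on the side of O9, and in the final form H11 does. The dihedral angle O9-C13-N11-C12 of case B moves from about -10° through -67° at the top of the barrier to about 170°. C13-N11 of case B goes from 1.36 Å in the starting form to 1.44 Å at the top of the barrier and to 1.38 Å in the final form. The angle sum at N11 of case B is 358° in the starting form, about 340° at the top of the barrier and 358° in the final form. At the top of the barrier C12 and H11 of case B straddle the carbonyl plane and lean toward O9. The group joined through C12-N11 of case B turns as well. A single transition state was located per molecule, and more may exist. Now set the two side by side. The barrier of case B is 5.0 kcal/mol higher than that of case A.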